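On seeing `[H]/N=[C:8](\[CH:7]=[C:5](C)[CH3:6])[CH3:2]>>[CH4:2].C[C:5]([CH:7]=[C:8]=N)=[CH2:6]`, the forecaster thought of a closed loop of six atoms, in which H6 would pass from C6 to C2 while C2-C8 would break. The drawing itself settles the connections. C8 carries the nitrogen, the methyl carbon C2 and C7; C5 carries C6 and a second methyl group. As drawn, C6-C5 rises to a double bond, C5-C7 drops to a single bond and C8-C7 rises to a double bond, while methane leaves.

What would such a step cost? The forecaster reasoned that methane would be an unactivated fragment with nothing to stabilise it. It reasoned that C2-C8 would be a strong, ordinary single bond, and, mistakenly, that no pi bond would assist its breaking; in fact the neighbouring C5-C7 pi bond takes part in the loop. The forecaster mistook the hydrogen on C6, which is allylic, for a plain methyl hydrogen. It argued that the cumulene product would suffer reduced conjugation at C7 and C8. The forecaster concluded that the step would be expensive, and that its barrier would lie in the region of thermal methane extrusions of this kind.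

And where on the path would the saddle point stand? The step was expected to be strongly uphill overall. The forecaster inferred that the saddle point should resemble the products and stand late on the path. It expected C2-C8 to be largely broken there. It pictured C6-H6 stretched, with H6 closer to departure from C6 than to an intact bond.

Each of these claims needs its own number, and the first thing to settle is the scale on which energies are counted. What follows is electronic energy at ωB97M-V/def2-TZVP on geometries from B3LYP-D3(BJ)/def2-SVP in the gas phase wherever nothing else is named, with each barrier counted from the minimum at the reactant end of the path. How high, then, is the climb? The calculation puts it at a barrier of 87.6 kcal/mol in electronic energy above the minimum at the reactant end of the path at ωB97M-V/def2-TZVP//B3LYP-D3(BJ)/def2-SVP in the gas phase. The blind forecast of 72.0 kcal/mol for the barrier in electronic energy above the minimum at the reactant end of the path at ωB97M-V/def2-TZVP//B3LYP-D3(BJ)/def2-SVP in the gas phase came out 15.6 kcal/mol too low.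

What does the step cost from one end to the other? Here the answer is a reaction energy in electronic energy between the minima at the two ends of the path at ωB97M-V/def2-TZVP//B3LYP-D3(BJ)/def2-SVP in the gas phase that comes to 26.9 kcal/mol.

Next comes the structure at the top of the climb, and the sceptic's question is what motion carries the system across it. The optimised saddle point has a single imaginary frequency of 1648i cm-1. C2-H6 makes up 50% of the stretching of the three forming and breaking bonds in the imaginary mode, and C6-H6 makes up 50% of the stretching of the three forming and breaking bonds in the imaginary mode. C2-C8 makes up 1% of the stretching of the three forming and breaking bonds in the imaginary mode. Does anything interrupt the path between its two ends? Along the path the bonds change in one stage.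

Now the distances, one bond at a time. For the bond that gives up the hydrogen, the path runs from C6-H6 at 1.09 Å at the reactant end of the path to C6-H6 at 1.39 Å at the transition state. The forecast of 1.45 Å for C6-H6 came out 0.06 Å too long, which counts as a hit. The new bond to H6 goes from C2-H6 at 1.40 Å to C2-H6 at 1.10 Å at the product end of the path. Set side by side, the two partners of the hydrogen compare directly: C2-H6 at the transition state, 1.40 Å, and C6-H6, 1.39 Å, are about the same. The carbon-carbon bond that has to break is next: C2-C8 at 1.51 Å at the reactant end of the path, then C2-C8 at 2.23 Å at the transition state. The forecast of 2.20 Å for C2-C8 came out 0.03 Å too short, which counts as a hit.

Distances alone cannot say what has become of the electrons, so a second measure is needed. The bond orders are of Wiberg's kind, in the IAO basis and the charges are IAO charges, at B3LYP-D3(BJ)/def2-SVP. The three forming and breaking bonds show a bond order of 0.45 for C2-H6 at the transition state, a bond order of 0.46 for C6-H6 and a bond order of 0.36 for C2-C8. Along the carbon chain stand a bond order of 1.33 for C6-C5, a bond order of 1.43 for C5-C7 and a bond order of 1.38 for C8-C7.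

Does charge shift on the way up? At the methyl carbon that leaves, the calculation sets a charge of -0.40 e on C2 at the reactant end of the path beside a charge of -0.53 e on C2 at the transition state. For the migrating hydrogen the pair is a charge of 0.14 e on H6 at the reactant end of the path and a charge of 0.17 e on H6 at the transition state.

One question remains: how far has each bond travelled by the time the top is reached? C2-H6 has made 46% of its change in bond order, and C6-H6 has made 53% of its change in bond order. C2-C8 has made 64% of its change in bond order. The three forming and breaking bonds have made 54% of their change in bond order on average. The blind forecast that the transition state would be late does not hold: this is a central transition state.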